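`CN1[CH2:7][CH:5]=[C:3](Oc2ccccc2)[CH2:6]1`

A phenoxy group sits on C3, one hydrogen sits on C5, and the ring nitrogen, which carries a methyl group, stands between C6 and C7 in the step `CN1[CH2:7][CH:5]=[C:3](Oc2ccccc2)[CH2:6]1>>Cn1[cH:7][cH:5][c:3](Oc2ccccc2)[cH:6]1.[H][H]`. The starting material `CN1[CH2:7][CH:5]=[C:3](Oc2ccccc2)[CH2:6]1` is a neutral ring of five atoms: the nitrogen, the two methylene carbons C6 and C7 on either side of it, and the two alkene carbons C3 and C5, joined to each other by the one double bond of the ring. C6 lies next to C3, the carbon with the oxygen, and C7 lies next to C5, the carbon with the hydrogen, so the two methylene carbons are different as drawn. Each methylene carbon bears two hydrogens, and one of each pair leaves: H6 from C6 and H7 from C7. C6 and C7 are not bonded to each other; the nitrogen lies between them, so the two departing hydrogens stand on carbons that are one atom apart. Counting bonds, H7-C7 breaks, C6-H6 breaks and H7-H6 forms, so two bonds break and one forms. Inside the ring the bonding then has to be redrawn: C7-C5 rises to a double bond, C3-C6 rises to a double bond, and C5-C3 drops to a single bond. The product `Cn1[cH:7][cH:5][c:3](Oc2ccccc2)[cH:6]1` is a pyrrole ring, still of five atoms, with the methyl group on the nitrogen and the phenoxy group on C3, and `[H][H]` is the molecule of dihydrogen that leaves. No bond of the phenoxy group or of the methyl group stands among those that change. The height of the saddle point between these two ends is a question for the calculation.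

No structure was relaxed in a solvent: each number there rests on single points at the gas-phase geometries and is set against the gas phase; energies are electronic, at B3LYP-D3(BJ)/def2-SVP, the barrier counted from the minimum at the reactant end of the path; 0.5 kcal/mol or less counts as about the same. For this loss of dihydrogen the calculation gives a barrier of 47.0 kcal/mol in the gas phase. Acetonitrile lowers the barrier by 1.1 kcal/mol in the conductor-like model and lowers it by 0.9 kcal/mol in SMD. Toluene lowers the barrier by 0.6 kcal/mol in the conductor-like model and lowers it by 0.2 kcal/mol in SMD: the second counts as about the same as in the gas phase. Acetonitrile and toluene leave the barrier about where the other does, 0.5 kcal/mol apart, both in the conductor-like model. By charge is meant the IAO charge. The named atoms are the ring carbons C3, C5, C6 and C7 and the hydrogens H6 and H7, and at them H7-C7 and C6-H6 break, H7-H6 forms, C7-C5 and C3-C6 rise to double bonds, and C5-C3 drops to a single bond. Signs aside, the named atoms bear 0.24 e less charge at the transition state than at the reactant end of the path. Take 100 steps computed alike whose named atoms bear over 0.10 e less charge, signs aside, at the transition state: acetonitrile in the conductor-like model lowers the barrier in 31 of them, leaves it about the same in 35 and raises it in 34; this step is among the 31 with the lower barrier; in SMD acetonitrile lowers this step's barrier.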